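`CC(=O)[C:3]1=[CH:2][C@@H:5]2[CH:9]=[C:1](C(F)(F)F)[C@H:8]1[C:11](=O)[O:4]2`

The acetyl group sits on C3, which carries a double bond to C2. The trifluoromethyl group sits on C1, which carries a double bond to C9. C8 stands between C1 and C3, and C5 stands between C2 and C9. The six carbons form a six-membered ring as drawn, and a bridge spans it from C8 to C5: C11, with its carbonyl oxygen, is bonded to C8, and O4 joins C11 to C5.

What must happen for this bridge to leave? C8-C11 breaks and C5-O4 breaks, in the same step. The bridge departs as `O=C=O`, and the ring stays behind as the benzene ring of `CC(=O)[c:3]1[cH:2][cH:5][cH:9][c:1](C(F)(F)F)[cH:8]1`, still bearing both groups on C3 and C1.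

How high is the saddle point of this step at the level that found it? The saddle point and the minima on both sides were optimised at B3LYP-D3(BJ)/def2-SVP in gas phase. From here on, energies are given in electronic energy at B3LYP-D3(BJ)/def2-SVP in the gas phase, unless something else is named, and a barrier is counted from the reactant at its lowest located minimum. The calculation places the saddle point at a barrier of 15.0 kcal/mol in electronic energy above the reactant at its lowest located minimum at B3LYP-D3(BJ)/def2-SVP in the gas phase, and the two sides stand at a reaction energy of -48.7 kcal/mol in electronic energy between the separate, relaxed molecules of the two sides at B3LYP-D3(BJ)/def2-SVP in the gas phase.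

What does M06-2X/def2-TZVP give for those structures? Each of them receives a single point at this level, with no new optimisation. The saddle point then comes out at a barrier of 20.3 kcal/mol in electronic energy above the reactant at its lowest located minimum at M06-2X/def2-TZVP//B3LYP-D3(BJ)/def2-SVP in the gas phase. For the two sides, the computed value is a reaction energy of -48.5 kcal/mol in electronic energy between the separate, relaxed molecules of the two sides at M06-2X/def2-TZVP//B3LYP-D3(BJ)/def2-SVP in the gas phase. As for the shift, going from B3LYP-D3(BJ)/def2-SVP to M06-2X/def2-TZVP//B3LYP-D3(BJ)/def2-SVP, in electronic energy in the gas phase, raises the barrier, counted from the reactant at its lowest located minimum, by 5.3 kcal/mol.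

And PBE0-D3(BJ)/def2-SVP, again as single points on those structures? Here the saddle point comes out at a barrier of 18.7 kcal/mol in electronic energy above the reactant at its lowest located minimum at PBE0-D3(BJ)/def2-SVP//B3LYP-D3(BJ)/def2-SVP in the gas phase. The two sides stand at a reaction energy of -41.7 kcal/mol in electronic energy between the separate, relaxed molecules of the two sides at PBE0-D3(BJ)/def2-SVP//B3LYP-D3(BJ)/def2-SVP in the gas phase. The shift for this level completes the set: going from B3LYP-D3(BJ)/def2-SVP to PBE0-D3(BJ)/def2-SVP//B3LYP-D3(BJ)/def2-SVP, in electronic energy in the gas phase, raises the barrier, counted from the reactant at its lowest located minimum, by 3.7 kcal/mol.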